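`CC(C)[C:5](/[CH:2]=[N:6]/C)=[C:3](\C)[CH3:4]>>CC(C)/[C:5](=[CH:2]/[NH:6]C)[C:3](C)=[CH2:4]`

`C[Si](C)(C)[C:5](/[CH:2]=[N:6]/C)=[C:3](\C)[CH3:4]>>C[Si](C)(C)/[C:5](=[CH:2]/[NH:6]C)[C:3](C)=[CH2:4]`

Each of the two reactions drawn here, read from left to right, is a [1,5] sigmatropic shift of hydrogen from a methyl group, cis to the imine carbon and facing the lone pair of nitrogen, to the nitrogen of a 1-azadiene, giving a dienamine.

One change between the two structures: the group on C5. The isopropyl member has an isopropyl group there, bonded through carbon, and the trimethylsilyl member has a trimethylsilyl group, bonded through a silicon atom that carries three methyl groups. The rest of the drawing is the same in both, so these notes cover the two at once.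

Each reactant is an azadiene: N6 bears a methyl group and is double-bonded to C2, C2 bears one hydrogen and is bonded to C5, C5 is double-bonded to C3, and C3 bears a methyl group plus the methyl carbon C4, which holds H4. In both reactions H4-N6 forms and H4-C4 breaks. Along the chain, C4-C3 rises to a double bond, C3-C5 drops to a single bond, C5-C2 rises to a double bond and C2-N6 drops to a single bond.

Where the changed group sits: on C5, the middle atom of the chain C4, C3, C5, C2, N6. C5 has no bond to H4 at either end, and it stands two bonds from C4 and two bonds from N6, the atoms H4 leaves and reaches. Each product is a dienamine, with H4 and a methyl group on N6 and a methylene end at C4.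

Both levels are asked on one set of geometries, optimised at B3LYP-D3(BJ)/def2-SVP; the barriers are told in electronic energy, in the gas phase; either member's barrier starts from the reactant at its lowest located minimum; a gap is called only where it is larger than 1.0 kcal/mol.

The isopropyl member's barrier stands at 24.0 kcal/mol and the trimethylsilyl member's at 22.2 kcal/mol at B3LYP-D3(BJ)/def2-SVP; between the two lies a gap of 1.8 kcal/mol, the trimethylsilyl member being the lower.

At ωB97M-V/def2-TZVP the barrier is 27.9 kcal/mol for the isopropyl member and 26.7 kcal/mol for the trimethylsilyl member: the two lie 1.2 kcal/mol apart, and the trimethylsilyl member has the lower barrier.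

From B3LYP-D3(BJ)/def2-SVP to ωB97M-V/def2-TZVP the isopropyl member's barrier moves by +3.9 kcal/mol and the trimethylsilyl member's by +4.5 kcal/mol; the gap between the two, counted as the trimethylsilyl member's barrier less the isopropyl member's, changes from -1.8 kcal/mol to -1.2 kcal/mol, by 0.6 kcal/mol.

For the 59 pairs counted in this class, which 47 reactions make up, 3.9 kcal/mol is the median size of a barrier's move and 0.3 kcal/mol that of a gap's; eight of ten gaps move by 0.8 kcal/mol or less; counted over the 44 pairs whose gap is called at B3LYP-D3(BJ)/def2-SVP: the same order at ωB97M-V/def2-TZVP in 39, the other order in none, too close to call in 5; this pair is one of those counted.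

With a further pair of the class in view, the estimate of the gap at ωB97M-V/def2-TZVP is the gap at B3LYP-D3(BJ)/def2-SVP, to within 0.8 kcal/mol in eight cases of ten; a barrier by itself moves by 3.9 kcal/mol in the median, at least twice as far as a gap (0.3 kcal/mol); how true either level is lies outside these numbers.

With 0.6 kcal/mol, the move of this pair's gap lies within the 0.8 kcal/mol that eight of ten keep; the trimethylsilyl member has the lower barrier at B3LYP-D3(BJ)/def2-SVP and at ωB97M-V/def2-TZVP alike: the order holds.

How often such an estimate holds was counted on some computed cases of the class; for further cases it may hold less often.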